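Fluorine and a difluoromethyl group sit together on one carbon of a small ring, and a carbonyl group stands right beside that carbon: `O=[C:8]1[CH:7]=[CH:5][C@:6]1(F)C(F)F>>O=[C:8]=[CH:7]/[CH:5]=[C:6](/F)C(F)F`. As drawn, from left to right, this step is an electrocyclic ring opening of a cyclobutenone to a vinylketene.

What is the starting molecule? It is `O=[C:8]1[CH:7]=[CH:5][C@:6]1(F)C(F)F`, a ring of four carbon atoms that runs C8, C7, C5, C6 and back to C8. C8 is the carbonyl carbon, with a double bond to oxygen. C7 and C5 each carry one hydrogen and share the double bond of the ring. C6 carries no hydrogen: its four neighbours are C5, C8, the fluorine and the carbon of the difluoromethyl group. These four are all different, and C6 is a stereocentre.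

Which bonds change? The ring bond C8-C6 breaks. C8-C7 rises to a double bond. C5-C6 rises to a double bond. C7-C5 drops to a single bond. Each of C8, C7, C5 and C6 is a reacting atom. The bonds from C6 to fluorine and to the difluoromethyl carbon stay as drawn, and the oxygen stays on C8. No atom enters or leaves: the two species are isomers.

What is new in the product? It is `O=[C:8]=[CH:7]/[CH:5]=[C:6](/F)C(F)F`, an open chain with no ring left. C8 now has two neighbours, oxygen and C7, each joined through a double bond, and it stands at the end of the chain. C6, with its fluorine and its difluoromethyl group, now bears a double bond to C5. The stereocentre of the reactant is gone.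

On geometries from B3LYP-D3(BJ)/def2-SVP throughout: electronic energies in the gas phase, with barriers from the reactant at its lowest located minimum. The barrier of this step: 23.6 kcal/mol at B3LYP/def2-SVP; 23.1 kcal/mol at B3LYP-D3(BJ)/def2-SVP; the move, -0.5 kcal/mol. Of its class 578 steps are computed alike: for them that move has a median of -0.5 kcal/mol, and eight of ten lie between -1.3 kcal/mol and +0.1 kcal/mol: this step lies inside that span. A small median move, -0.5 kcal/mol: on a next step of this class computed alike allow for 0.8 kcal/mol around the barrier at B3LYP/def2-SVP with the median added: so near the sum came to the barrier at B3LYP-D3(BJ)/def2-SVP in eight of ten or more of these steps. For this step too the sum came within the allowance: 23.1 kcal/mol, 0.0 kcal/mol from its barrier at B3LYP-D3(BJ)/def2-SVP.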